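Two bonds have to be made and one broken in `[H]/[N:9]=[C:6](\C)CO[CH:4]=O>>C[CH:6]1CO[C:4](=O)[NH:9]1`: C6-H4 forms, N9-C4 forms, and C4-H4 breaks. The reactant `[H]/[N:9]=[C:6](\C)CO[CH:4]=O` carries an imine at one side of the chain and a formate ester at the other, joined through a methylene group and the ester oxygen. C6 is the imine carbon; it bears a methyl group and that methylene. N9 is the imine nitrogen, with one hydrogen of its own. C4 is the formyl carbon, bonded to the carbonyl oxygen, the ester oxygen and H4. In the product `C[CH:6]1CO[C:4](=O)[NH:9]1` the nitrogen is bonded to C4, so a five-membered ring of C6, the methylene carbon, the ester oxygen, C4 and N9 closes, and the former H4 sits on C6. The double bond C6-N9 drops to a single bond. The reacting atoms C4, H4, C6 and N9 themselves make up a ring of four atoms at the saddle point.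

Two questions arise from this drawing. How far apart are the reacting atoms at the saddle point? Which of the changing bonds has made the greater share of its change there?

On the distances, the calculation gives 1.77 Å for C6-H4 and 1.57 Å for N9-C4 and 1.42 Å for C4-H4 at the transition state. For the second question a measure of bonding is needed: the charges are IAO charges and the bond orders are of Wiberg's kind, in the IAO basis, at B3LYP-D3(BJ)/def2-SVP on the data set's geometries. By that measure N9-C4 stands at 65% of its change in bond order at the transition state, while C4-H4 stands at 46% of its change in bond order and C6-H4 stands at 28% of its change in bond order. For the ring-closing bond against the new bond to hydrogen, N9-C4 is further along than C6-H4 at the transition state, and at the transition state, N9-C4 is further along than C4-H4. The former double bond is characterised by a C6-N9 bond order of 1.28 at the transition state. How evenly the changes are spread is expressed by a synchronicity of 0.80 at the transition state, and as to the position of the structure between the two sides, the saddle point is central.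

What character does the hydrogen held between the two carbons have? The calculation assigns a charge of -0.11 e on H4 at the transition state, beside a charge of 0.50 e on C4 and a charge of 0.24 e on C6.

There remains the matter of cost. As a convention, energies are given in electronic energy at B3LYP-D3/TZVP in the gas phase, unless something else is named, and a barrier is counted from the reactant as the data set optimised it on its own. Bond orders and charges are ours, at B3LYP-D3(BJ)/def2-SVP on the geometries of the RGD1 data set; the energies are that set's own, at B3LYP-D3/TZVP; the set assigned the saddle point to this reaction with a trained classifier, and it reports no path followed from it at a DFT level. What is and is not established about the assignment of this saddle point is said in that sentence, and the energies are to be read with it in mind. For the forward direction the calculation gives a 75.8 kcal/mol barrier in electronic energy at B3LYP-D3/TZVP in the gas phase (above the reactant as the data set optimised it on its own). The comparison of the two sides comes out as a reaction energy of -19.5 kcal/mol in electronic energy at B3LYP-D3/TZVP in the gas phase (between the molecules of the two sides, each as the data set optimised it on its own). For the ring opening with return of H4 to the formyl carbon, the calculation gives a reverse barrier of 95.4 kcal/mol in electronic energy at B3LYP-D3/TZVP in the gas phase (above the product as the data set optimised it on its own).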